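`Brc1ccc(/[CH:1]=[S+:5]/[O-:4])cc1.FC(F)(F)[C:7]#[CH:9]`

The structures as drawn place one hydrogen and a para-bromophenyl group on C1 of `Brc1ccc(/[CH:1]=[S+:5]/[O-:4])cc1`. That carbon is doubly bonded to S5, and S5 carries O4, so the reacting end of this molecule is a chain of three atoms: C1, S5 and O4. The drawing puts a formal positive charge on S5 and a formal negative charge on O4, and it sets the aryl group trans to O4 across the carbon-sulfur double bond. The partner, `FC(F)(F)[C:7]#[CH:9]`, has a terminal triple bond between two carbons: C7 bears the trifluoromethyl group, and C9 bears a single hydrogen. The whole change as drawn is `Brc1ccc(/[CH:1]=[S+:5]/[O-:4])cc1.FC(F)(F)[C:7]#[CH:9]>>FC(F)(F)[C:7]1=[CH:9][C@@H:1](c2ccc(Br)cc2)[S:5][O:4]1`.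

Two bonds form in this step, one at each end of the three-atom chain. At one end, C1 is joined to the hydrogen-bearing carbon of the partner in the new bond C1-C9. At the other end, O4 is joined to the carbon that bears the trifluoromethyl group in the new bond O4-C7. In the same step, C1-S5 drops to a single bond and C9-C7 drops to a double bond.

The product, `FC(F)(F)[C:7]1=[CH:9][C@@H:1](c2ccc(Br)cc2)[S:5][O:4]1`, is a neutral five-membered ring made up of C1, S5, O4, C7 and C9, with sulfur and oxygen adjacent. The formal charges of the drawing are gone. The trifluoromethyl group stays on C7, now the ring carbon next to oxygen, and C9 keeps its hydrogen as the other carbon of the ring alkene. The para-bromophenyl group and its hydrogen stay on C1, which now stands between sulfur and the alkene and is a stereocentre, drawn with one configuration.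

44 reactions that we have computed ourselves make up a card of this reaction's class: each, as drawn, a 1,3-dipolar cycloaddition of a sulfine (a thiocarbonyl oxide) to an alkyne, each with a path that joins its two ends; all of them are computed here along the path that bonds the substituted carbon of the alkyne to the oxygen end of the dipole, and vary in the group trans to the oxygen on the thiocarbonyl S-oxide's hydrogen-bearing carbon and in the group on the triple bond; of this reaction the same holds, and the card was counted without it. A barrier counts from the separated molecules; all energies are electronic, at ωB97M-V/def2-TZVP//B3LYP-D3(BJ)/def2-SVP in the gas phase. From 15.9 kcal/mol to 20.4 kcal/mol run the middle eight tenths of the card's barriers; their median, 17.9 kcal/mol, is what the card estimates for this reaction. With each member left out in turn, the median of the others misses its barrier by 1.3 kcal/mol on the mean and comes within two kcal/mol for 75% of them. This reaction's barrier from the calculation itself is 17.1 kcal/mol. This barrier lies inside the span in which eight of ten of the card's barriers lie. The estimate is 0.8 kcal/mol too high; this miss is about as large as the card's mean error, 1.3 kcal/mol. At the saddle point, for C1-C9 the card's middle eight tenths run from 2.06 Å to 2.24 Å; the median of all, 2.10 Å, is the estimate; the calculated length, 2.25 Å, lies 0.15 Å from it; for O4-C7 the card's middle eight tenths run from 2.13 Å to 2.42 Å; the median of all, 2.36 Å, is the estimate; the calculated length, 2.09 Å, lies 0.27 Å from it. The estimate has the two forming bonds the wrong way round: it makes O4-C7 the longer, the calculation C1-C9. By how far its bonds have changed, this is an early transition state.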